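`CC(C)(C)[CH:5]=[N+:2]=[N-:7].N#CC[C:1]#[CH:6]>>CC(C)(C)[C@@H:5]1[N:2]=[N:7][C:1](CC#N)=[CH:6]1`

`CC(C)(C)[CH:5]=[N+:2]=[N-:7].FC(F)[C:1]#[CH:6]>>CC(C)(C)[C@H:5]1[N:2]=[N:7][C:1](C(F)F)=[CH:6]1`

The two reactions drawn here belong to one class: read from left to right, each is a 1,3-dipolar cycloaddition of a diazo compound to an alkyne.

The cyanomethyl member and the difluoromethyl member share one diazo compound, tert-butyl diazomethane, in which C5 bears the tert-butyl group and a hydrogen, N2 is the central nitrogen and N7 the terminal one. They also share the reacting core of the alkyne: a terminal triple bond between C6, which carries a hydrogen, and C1. In both reactions two bonds form, C5-C6 and N7-C1, and no bond is drawn as breaking outright. C5-N2 drops to a single bond, and C6-C1, a triple bond in the alkyne, is a double bond in the product. The one group that is changed sits on C1, an atom that gains a bond: the cyanomethyl member carries there a methylene unit bearing a cyano group, the difluoromethyl member a carbon bearing two fluorine atoms and a hydrogen. Each product is a ring of five atoms, C5, N2, N7, C1 and C6, in which N2 and N7 are doubly bonded. C5 is the saturated ring atom, still bearing its tert-butyl group and hydrogen.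

Both members' barriers are counted from the separated molecules; all barriers here are electronic energies in the gas phase; no lower barrier is named where the two lie within 1.0 kcal/mol; both levels are asked on one set of geometries, optimised at B3LYP-D3(BJ)/def2-SVP.

At B3LYP-D3(BJ)/def2-SVP, the cyanomethyl member has a barrier of 7.7 kcal/mol and the difluoromethyl member one of 6.3 kcal/mol; between the two lies a gap of 1.4 kcal/mol, the difluoromethyl member being the lower.

At B3LYP-D3(BJ)/def2-TZVP the calculation gives 10.0 kcal/mol for the cyanomethyl member and 8.5 kcal/mol for the difluoromethyl member; the gap is 1.5 kcal/mol, and the lower barrier is the difluoromethyl member's.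

Going from B3LYP-D3(BJ)/def2-SVP to B3LYP-D3(BJ)/def2-TZVP, the barrier of the cyanomethyl member moves by +2.3 kcal/mol, that of the difluoromethyl member by +2.2 kcal/mol; with its sign, as the difluoromethyl member's barrier less the cyanomethyl member's, the gap reads -1.4 kcal/mol and then -1.5 kcal/mol: a move of 0.1 kcal/mol.

Among 327 counted pairs that 313 reactions of the class form, by size, the median move is 2.4 kcal/mol for a barrier and 0.4 kcal/mol for a gap, and eight gaps of ten move by 1.0 kcal/mol or less; where the gap is called at B3LYP-D3(BJ)/def2-SVP, in 226 pairs, the order holds at B3LYP-D3(BJ)/def2-TZVP in 201, turns in 1 and is too close to call in 24; this pair is among those counted.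

When a further pair of the class is taken up, the estimate of the gap at B3LYP-D3(BJ)/def2-TZVP is the gap at B3LYP-D3(BJ)/def2-SVP, to within 1.0 kcal/mol in eight cases of ten; a single barrier is another matter: its median move, 2.4 kcal/mol, is at least twice the gap's, 0.4 kcal/mol; these numbers leave aside how near either level comes to the truth.

With 0.1 kcal/mol, the move of this pair's gap lies within the 1.0 kcal/mol that eight of ten keep; the order of the two holds, with the difluoromethyl member the lower at B3LYP-D3(BJ)/def2-SVP as at B3LYP-D3(BJ)/def2-TZVP.

How often such an estimate holds was counted on some computed cases of the class; for further cases it may hold less often.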